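Where along its path does the saddle point of this step lie, and how does that compare with other steps of its kind?

Start with what the drawing shows: `COC/[C:1]([C:2](C(F)(F)F)=[O:7])=[C:6](\C)[O:8][C:3](C)=O>>COC/[C:1](=[C:2](\C(F)(F)F)[O:7][C:3](C)=O)[C:6](C)=[O:8]`. Take the reacting atoms one at a time and look at what each one carries. C1 carries a methoxymethyl group on both sides of the arrow. C2 carries a trifluoromethyl group, and in the reactant it is a carbonyl carbon, doubly bonded to O7. C6 carries a methyl group, and in the reactant it is an alkene carbon, doubly bonded to C1 and singly bonded to O8. C3 is the carbonyl carbon of an acetyl group: it carries a methyl group and a doubly bonded oxygen of its own, and neither of these changes its bonding in this step.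

In the reactant the acetyl group is bonded to O8, and a trifluoroacetyl group stands on C1, right next to the enol double bond. In the product the acetyl group is bonded to O7. The double bond of the enol now lies between C1 and C2, and the carbonyl group on C1 is a new acetyl group, made up of C6, O8 and the methyl group on C6.

As drawn, from left to right, this step is a 1,5-shift of an acyl group between the two oxygens of an enol ester of a 1,3-dicarbonyl compound.

Now go through the bonds. The atoms O7, C2, C1, C6 and O8 make a chain of five, and C3 moves from one end of that chain to the other. O7-C3 forms. O8-C3 breaks. These are the two bonds that are made or lost outright, and the other four change their order along the chain. C2-C1 rises to a double bond, and C6-O8 rises to a double bond. O7-C2 drops to a single bond, and C1-C6 drops to a single bond. The two ends of the chain differ in what stands on them: O7 is attached to the carbon with the trifluoromethyl group, and O8 to the carbon with the methyl group. Each drawn structure has the acetyl carbon C3 bonded to one chain oxygen and a carbonyl group at the other end of the chain.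

Counted from the minimum at the reactant end of the path, the energies are electronic, at B3LYP-D3(BJ)/def2-SVP in the gas phase; how far a bond has come is measured by the share made of its change in Wiberg bond order from end to end of the path. The step has a barrier of 11.9 kcal/mol and a reaction energy of +0.1 kcal/mol. The saddle point in numbers: O7-C3 1.76 Å (bond order 0.44) and O8-C3 1.76 Å (bond order 0.45). There the two forming and breaking bonds have come 50% of their way on the mean; in its class, 73 steps computed alike, the median is 50% and eight of ten lie between 49% and 51%: this step lies at that median. Cut in two at their median reaction energy, +0.3 kcal/mol, these steps stand so: the half with the lower reaction energies has its saddle points at a median of 50%, the other half at 51%: within a point of each other: in this class the two halves do not part; this step is of the half with the lower reaction energies. The 87 classes computed alike, cut in three by their median reaction energies: in the most downhill third (-107.9 kcal/mol to -31.5 kcal/mol) the classes' saddle points lie at a median of 27%, in the middle third at 39%, in the third at the uphill end (-9.5 kcal/mol to +39.7 kcal/mol) at 51%; this step's class, at +0.3 kcal/mol, is of the last third; for related steps textbooks know this direction, the more downhill the earlier the saddle point, as the Hammond postulate. A next step of this step's class has one point to allow for around the class's median: eight of ten or more of its steps keep within that.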